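Student: What happens, bond by bond, in `O=C(C(F)(F)F)[C:7]#[N+:1][S-:2].c1coc([C:4]#[N:8])n1>>O=C(C(F)(F)F)[c:7]1[n:1][s:2][c:4](-c2ncco2)[n:8]1`?

Tutor: Two bonds have to form, C7-N8 and S2-C4. None is drawn as breaking outright. C7-N1 and N8-C4, though, are triple bonds on the left, and on the right both stand in the new ring. The product carries that new five-membered ring, and it is worth reading the ends of the two molecules before going on. As drawn, from left to right, this step is a 1,3-dipolar cycloaddition of a nitrile sulfide to a nitrile. Partner A is `O=C([C:7]#[N+:1][S-:2])C(F)(F)F`, which bears N1, S2 and C7, and partner B is `[N:8]#[C:4]c1ncco1`, which bears C4 and N8. In partner A, S2 sits on N1 and carries the formal negative charge, while N1 carries the formal positive one. C7 bears a carbonyl group, and that carbonyl group bears the trifluoromethyl group. In partner B, C4 is joined to the oxazole ring and N8 is the open end of the cyano group.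

That leaves several open questions. Do the two new bonds arise in one passage, or does an intermediate stand between the ends? The path has a single stage. What does the saddle point look like? Its structure shows 2.17 Å for C7-N8 and 2.60 Å for S2-C4 at the transition state, and the same two bonds end with C7-N8 measuring 1.37 Å at the product end of the path and S2-C4 measuring 1.75 Å.

How far has each bond come by then? For this, bond orders are Wiberg bond orders in the IAO basis and charges are IAO charges, at B3LYP-D3(BJ)/def2-SVP. C7-N8 stands at 19% of its change in bond order at the transition state, and S2-C4 stands at 20% of its change in bond order. Which of the two has come further? S2-C4 and C7-N8 are about equally far along at the transition state. The two bonds drawn triple on the left show C7-N1 with a bond order of 2.14 at the transition state and N8-C4 with a bond order of 2.57. Where, then, does this point lie between the two ends? The saddle point is early.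

Which partner gives electrons to the other? Partner A has given up 0.08 e of charge at the transition state, and partner B has taken up 0.08 e of charge at the transition state. Now look at the frontier orbitals of the two molecules: the gap from the HOMO of partner B to the LUMO of partner A at B3LYP-D3(BJ)/def2-SVP, 4.1 eV, is smaller than the gap from the HOMO of partner A to the LUMO of partner B at B3LYP-D3(BJ)/def2-SVP, 5.2 eV.

What does it cost to bend each partner into shape? Before any energy, one convention: energies are given in electronic energy at ωB97M-V/def2-TZVP//B3LYP-D3(BJ)/def2-SVP in the gas phase, unless something else is named, and a barrier is counted from the complex of the two partners. The electronic distortion energy of partner B at B3LYP-D3(BJ)/def2-SVP in the gas phase, 5.0 kcal/mol, is smaller than that of partner A, 13.1 kcal/mol. Set against that cost is an electronic interaction energy of -15.6 kcal/mol between the two distorted partners at the transition state at B3LYP-D3(BJ)/def2-SVP in the gas phase.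

How high is the pass? The calculation gives a barrier in electronic energy above the complex of the two partners at ωB97M-V/def2-TZVP//B3LYP-D3(BJ)/def2-SVP in the gas phase that comes to 11.6 kcal/mol. And where does the step end? It closes with a reaction energy in electronic energy between the minima at the two ends of the path at ωB97M-V/def2-TZVP//B3LYP-D3(BJ)/def2-SVP in the gas phase that comes to -61.0 kcal/mol.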